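What has to be made and what has to be broken in `CC(C)(C)/[N:9]=[CH:3]/[CH:8]=[N+:6]=[N-:7]>>CC(C)(C)[n:9]1[cH:3][cH:8][n:6][n:7]1`?

N9-N7 is the one bond to be made, and the list of bonds to break is empty. As drawn, from left to right, this step is a ring closure of an alpha-diazoimine to a 1,2,3-triazole.

Let us go through it slowly, starting on the left side. There stands an open chain: an imine, with N9 double-bonded to C3, joined through the single bond C3-C8 to a diazo group that ends in N7. N6, inside that diazo group, bears a formal positive charge, and N7 bears a formal negative one. A tert-butyl group sits on N9, and C3 and C8 each carry one hydrogen. On the right stands a neutral five-membered ring of three nitrogens and two carbons. The new bond N9-N7 closes that ring. The formal charges of N6 and N7 are gone. In a drawing of the ring with alternating single and double bonds, N9-C3 and C8-N6 each drop to a single bond and C3-C8 rises to a double bond.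

Everything here is at B3LYP-D3(BJ)/def2-SVP in the gas phase, the geometries and harmonic frequencies too; in this class one molecule becomes another; the two reaction energies told here are taken between the reactant and the product, each at its lowest located minimum, as the product side's energy less the reactant side's; 298.15 K, every species an ideal gas at 1 atm. The electronic reaction energy of this step, -24.1 kcal/mol, becomes -20.2 kcal/mol in free energy: the correction amounts to +3.9 kcal/mol. Zero-point energy and thermal enthalpy give +1.7 kcal/mol of the correction, the entropy term +2.2 kcal/mol. Over 14,077 computed steps of every class in which one molecule becomes another (up to 26 non-hydrogen atoms), 0.0 kcal/mol is the median correction, and from -1.7 kcal/mol to +2.8 kcal/mol lie four in five; where no class is known, nothing is added to the electronic reaction energy; keep a margin of 2.8 kcal/mol. Within the class, over 92 counted steps, the correction has its median at +3.1 kcal/mol; +2.3 kcal/mol to +3.7 kcal/mol holds four of five; this step lies over that range. For a further step of the class: add 3.1 kcal/mol to its electronic reaction energy to obtain the one in free energy; margin 0.8 kcal/mol (how far that range reaches from its median); such a margin covers the correction alone and says nothing of how accurate either reaction energy is. Worked on this step, the rule by the count of molecules keeps -24.1 kcal/mol; computed: -20.2 kcal/mol; 3.9 kcal/mol apart, outside the count's margin of 2.8 kcal/mol. The class's rule yields -24.1 kcal/mol plus 3.1 kcal/mol, that is -21.0 kcal/mol, and leaves 0.8 kcal/mol to the computed -20.2 kcal/mol: inside the class's margin of 0.8 kcal/mol; here the class's rule comes nearer; since the class's margin is the longer side of the class's range, a step beyond the end nearer the median can still lie inside that margin.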